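`[CH2:5]=[N+:2]=[N-:6].COC(=O)[C:8](NC(C)=O)=[CH2:3]`

Five atoms make up the ring in which the bonds change: C5, N2 and N6 from `[CH2:5]=[N+:2]=[N-:6]`, and C8 and C3 from `COC(=O)[C:8](NC(C)=O)=[CH2:3]`. Before anything is claimed about that ring, the drawn structures have to be read with care. C5 is a methylene carbon at one end of a three-atom chain, N6 is the nitrogen at the other end, and N2 stands in the middle. C8 and C3 are the two ends of a carbon-carbon double bond: C8 carries the ester group and the acetylated nitrogen, and C3 is a methylene end.

Each end of the chain has to find one end of the double bond, and that can happen in two ways. In the substituted carbon at carbon path, `[CH2:5]=[N+:2]=[N-:6].COC(=O)[C:8](NC(C)=O)=[CH2:3]>>COC(=O)[C@:8]1(NC(C)=O)[CH2:5][N:2]=[N:6][CH2:3]1`, C5-C8 forms and N6-C3 forms. In the substituted carbon at nitrogen path, `[CH2:5]=[N+:2]=[N-:6].COC(=O)[C:8](NC(C)=O)=[CH2:3]>>COC(=O)[C@@:8]1(NC(C)=O)[N:6]=[N:2][CH2:5][CH2:3]1`, C5-C3 forms and N6-C8 forms. The rest of the bookkeeping is shared: C8-C3 drops to a single bond and C5-N2 drops to a single bond. Each product is a five-membered ring with a nitrogen-nitrogen double bond, `COC(=O)[C:8]1(NC(C)=O)[CH2:5][N:2]=[N:6][CH2:3]1` on the one side and `COC(=O)[C@:8]1(NC(C)=O)[CH2:3][CH2:5][N:2]=[N:6]1` on the other. On the one side C8 has two ring neighbours that are carbon; on the other it has C3 and N6.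

Both paths make two new bonds from the same five atoms, and the drawings leave open how the two differ in energy. Any charge met below needs a definition: the charges are IAO charges and the bond orders are of Wiberg's kind, in the IAO basis, at B3LYP-D3(BJ)/def2-SVP.

Three things have to be known, and they are best kept apart. How far have the new bonds come at each transition state? How high is each barrier? And what, at those transition states, tells the two paths apart?

Begin with distances. The optimised structure has lengths of 2.29 Å for C5-C8 and 2.09 Å for N6-C3 at the transition state of the substituted carbon at carbon path. Now the other pairing, where each end of the chain meets the opposite end of the double bond: the calculation has lengths of 2.12 Å for C5-C3 and 2.57 Å for N6-C8 at the transition state of the substituted carbon at nitrogen path. A distance alone leaves the energy open.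

How high, then, is each barrier? Both paths start from the same two molecules. The level is ωB97M-V/def2-TZVP//B3LYP-D3(BJ)/def2-SVP in the gas phase and the energies are given in electronic energy, unless something else is named; a barrier is counted from the separated molecules. Going from the substituted carbon at carbon path to the substituted carbon at nitrogen path lowers the barrier in electronic energy above the separated molecules at ωB97M-V/def2-TZVP//B3LYP-D3(BJ)/def2-SVP in the gas phase by 6.1 kcal/mol, from 15.2 kcal/mol to 9.1 kcal/mol. Does that gap single out one path among those calculated? The substituted carbon at nitrogen path is favoured over the substituted carbon at carbon path, of the paths computed.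

The third question remains, and it has to be taken one part at a time. How close do the two transition states stand to the starting molecules? The transition state is early in both paths. In the pairing that joins C8 to N6, do the two new bonds keep pace? At the transition state of the substituted carbon at nitrogen path, C5-C3 is further along than N6-C8.

Then the atoms, one by one. Does C5 carry a different charge at the two saddle points? The charge on C5 at the transition state of the substituted carbon at carbon path, -0.27 e, and that at the transition state of the substituted carbon at nitrogen path, -0.26 e, are about the same. What of N6, the atom that meets a different partner in each path? The charge on N6 at the transition state of the substituted carbon at nitrogen path, -0.09 e, is more negative than that at the transition state of the substituted carbon at carbon path, -0.06 e. And C8, the atom that holds both groups? Here the saddle points show C8 with a charge of 0.02 e at the transition state of the substituted carbon at carbon path and C8 with a charge of 0.00 e at the transition state of the substituted carbon at nitrogen path.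

Do the two rings differ as well, once they are closed? The reaction energy in electronic energy between the separate, relaxed molecules of the two sides at ωB97M-V/def2-TZVP//B3LYP-D3(BJ)/def2-SVP in the gas phase on the substituted carbon at nitrogen path, -36.6 kcal/mol, is lower than that on the substituted carbon at carbon path, -34.3 kcal/mol.

One check remains for a careful reader: how do the two barriers stand at the level of the geometries? The barrier in electronic energy above the separated molecules at B3LYP-D3(BJ)/def2-SVP in the gas phase on the substituted carbon at nitrogen path, 4.8 kcal/mol, is lower than that on the substituted carbon at carbon path, 13.0 kcal/mol.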